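Student: For `C1CC1[C:3]([CH:2]=[CH2:4])=[CH2:9].FC[CH:6]=[O:8]>>FC[C@H:6]1[CH2:4][CH:2]=[C:3](C2CC2)[CH2:9][O:8]1`, how far does the barrier differ from one level of theory to another?

Tutor: Start with the bonds. C4-C6 and C9-O8 are the two new bonds that have to be made. C4 and C9 are the two ends of the diene, and C6 and O8 are the two atoms of the aldehyde's carbon-oxygen double bond. Each drawn double bond gives way in the product: C6-O8 drops to a single bond, C4-C2 drops to a single bond and C3-C9 drops to a single bond, while C2-C3 rises to a double bond. The product ring holds C6, C4, C2, C3, C9 and O8, with the cyclopropyl group on C3 and the fluoromethyl group on C6.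

The step drawn here, read from left to right, is a hetero-Diels-Alder reaction of a diene with a heterodienophile.

At the saddle point the reacting atoms form a ring of six atoms, and the transition state is endo. That saddle point and the minima on both sides were optimised at B3LYP-D3(BJ)/def2-SVP, and every other level is a single point on those geometries. Two questions are open now. What does going to each of the other levels do to the barrier? And what barrier stands at each level?

Here the level is B3LYP-D3(BJ)/def2-SVP in the gas phase, energies are told in electronic energy and a barrier is measured from the separated molecules, save where something else is named.

Take the shifts one at a time. For the single-point level with the def2-SVP name in it, set against B3LYP-D3(BJ)/def2-SVP, ωB97X-D/def2-SVP//B3LYP-D3(BJ)/def2-SVP raises the barrier, counted from the separated molecules, by 3.9 kcal/mol; both barriers are in electronic energy in the gas phase. For the second single-point level, set against B3LYP-D3(BJ)/def2-SVP, ωB97X-D/6-311+G(d,p)//B3LYP-D3(BJ)/def2-SVP raises the barrier, counted from the separated molecules, by 6.5 kcal/mol; both barriers are in electronic energy in the gas phase.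

Now the barriers themselves, in the same order. The calculation starts from a 16.1 kcal/mol barrier at B3LYP-D3(BJ)/def2-SVP in the gas phase, in electronic energy, above the separated molecules. Next stands a 20.0 kcal/mol barrier at ωB97X-D/def2-SVP//B3LYP-D3(BJ)/def2-SVP in the gas phase, in electronic energy, above the separated molecules. The third entry is a 22.6 kcal/mol barrier at ωB97X-D/6-311+G(d,p)//B3LYP-D3(BJ)/def2-SVP in the gas phase, in electronic energy, above the separated molecules.

What about the two ends of the step? The geometry's own level yields a reaction energy of -31.2 kcal/mol at B3LYP-D3(BJ)/def2-SVP in the gas phase, in electronic energy, between the separate, relaxed molecules of the two sides. The next single point yields a reaction energy of -36.4 kcal/mol at ωB97X-D/def2-SVP//B3LYP-D3(BJ)/def2-SVP in the gas phase, in electronic energy, between the separate, relaxed molecules of the two sides. The remaining one yields a reaction energy of -30.2 kcal/mol at ωB97X-D/6-311+G(d,p)//B3LYP-D3(BJ)/def2-SVP in the gas phase, in electronic energy, between the separate, relaxed molecules of the two sides.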